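`O=[C:9]=[CH2:4].O=[C:5]=[CH:2]F`

How high is the barrier when these two ketenes join into a ring, and how much does that number depend on the level of theory?

Start with the bonds. Two new bonds have to form: C4-C5 joins the methylene carbon of `[CH2:4]=[C:9]=O` to the central carbon of `O=[C:5]=[CH:2]F`, and C9-C2 joins the central carbon of `[CH2:4]=[C:9]=O` to the fluorine-bearing carbon of `O=[C:5]=[CH:2]F`. As drawn, nothing breaks outright. C4-C9 drops to a single bond, and C2-C5 drops to a single bond. Look at the drawn product and you can walk around its ring: C9, C4, C5 and C2, four carbons in all. C9 and C5 each keep their oxygen as a carbonyl group, and C2 carries the fluorine and one hydrogen.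

As drawn, from left to right, this step is a [2+2] cycloaddition of two ketenes to a cyclobutane-1,3-dione.

Now to your question. The saddle point and the minima on both sides were optimised at B3LYP-D3(BJ)/def2-SVP, and every other level we use is a single point on those geometries. That leaves three things open. How high does the saddle point stand above the two ketenes? What does the reaction energy come to? And how far do these numbers differ from level to level?

The level is B3LYP-D3(BJ)/def2-SVP in the gas phase and the energies are given in electronic energy, unless something else is named; a barrier is counted from the separated molecules.

For the climb from the two ketenes to the saddle point, the calculation finds a barrier of 5.9 kcal/mol in electronic energy above the separated molecules at B3LYP-D3(BJ)/def2-SVP in the gas phase. Going from the two ketenes to the ring, the step carries a reaction energy of -33.7 kcal/mol in electronic energy between the separate, relaxed molecules of the two sides at B3LYP-D3(BJ)/def2-SVP in the gas phase.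

Now take the same optimised structures to a different level. What does M06-2X/6-31G(d) make of this saddle point? Its single point yields a barrier of 8.1 kcal/mol in electronic energy above the separated molecules at M06-2X/6-31G(d)//B3LYP-D3(BJ)/def2-SVP in the gas phase. Set against B3LYP-D3(BJ)/def2-SVP, M06-2X/6-31G(d)//B3LYP-D3(BJ)/def2-SVP raises the barrier, counted from the separated molecules, by 2.3 kcal/mol, both in electronic energy in the gas phase. What about the overall step? For the ring and the two ketenes, this single point yields a reaction energy of -38.3 kcal/mol in electronic energy between the separate, relaxed molecules of the two sides at M06-2X/6-31G(d)//B3LYP-D3(BJ)/def2-SVP in the gas phase.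

One level remains, again on those same structures. What are its two numbers? For the overall step, the calculation has a reaction energy of -33.7 kcal/mol in electronic energy between the separate, relaxed molecules of the two sides at ωB97M-V/def2-TZVP//B3LYP-D3(BJ)/def2-SVP in the gas phase. For the saddle point, it has a barrier of 9.6 kcal/mol in electronic energy above the separated molecules at ωB97M-V/def2-TZVP//B3LYP-D3(BJ)/def2-SVP in the gas phase. Set against B3LYP-D3(BJ)/def2-SVP, ωB97M-V/def2-TZVP//B3LYP-D3(BJ)/def2-SVP raises the barrier, counted from the separated molecules, by 3.7 kcal/mol, both in electronic energy in the gas phase.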